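Student: How would I think through the loss of dihydrogen from this caged amine, and what does it cost?

Start with what the drawing shows. The reactant is `C1[C@@H]2[C@@H]3[C@H]1[C@@H:7]3[N:6]2[CH3:8]`, a tertiary amine whose nitrogen N6 carries a methyl carbon C8 and the ring carbon C7. The products are `[CH2-][N+]1=C2[C@H]3[C@@H]2C[C@H]31` and `[H][H]`. One hydrogen leaves each carbon: C8-H8 breaks, C7-H7 breaks, and H8-H7 forms. The two hydrogens are linked through C8, N6 and C7, so the reacting atoms close a ring of five.

From the structures alone, a forecaster reasoned as follows. The two strong links from carbon to hydrogen would have to be given up almost completely while the new link between the two hydrogens pays little back, so the barrier should be very high, with the cage around C7 perhaps taking a little off. The saddle point should look like the products, with the two hydrogens already close to bonding distance and both hydrogens pulled a long way from their carbons. The forecaster also expected that C7, as the more substituted carbon and the one becoming the iminium carbon, would let go of H7 to a greater degree than the two hydrogens had joined each other.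

Now the geometry, optimised at B3LYP-D3(BJ)/def2-SVP in the gas phase. The saddle point shows H8-H7 at 0.92 Å and C8-H8 at 1.93 Å and C7-H7 at 1.56 Å at the transition state. On the new bond, the forecast of 0.98 Å for H8-H7 came out 0.06 Å too long, which counts as a hit. On the ring carbon's bond, the forecast of 1.52 Å for C7-H7 came out 0.04 Å too short, which counts as a hit.

How far has each bond come? By bond order, C7-H7 has come 64% of the way from its reactant to its product Wiberg bond order, and H8-H7 has come 61% of the way from its reactant to its product Wiberg bond order. On the comparison of these two, the blind forecast that C7-H7 would be further along than H8-H7 at the transition state does not hold: at the transition state C7-H7 and H8-H7 are about equally far along. The third bond has its own figure: C8-H8 has come 72% of the way from its reactant to its product Wiberg bond order at the transition state. As for where the saddle point lies, the transition state is late, and the path runs in one stage.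

What happens at the nitrogen meanwhile? The calculation gives a Wiberg bond order (IAO basis) of 1.40 for C8-N6 at the transition state.

Only now the energy. This level gives a barrier of 99.4 kcal/mol in electronic energy above the minimum at the reactant end of the path, and the step ends with a reaction energy of 78.7 kcal/mol in electronic energy. On the height, the forecast of 88.0 kcal/mol for the barrier in electronic energy came out 11.4 kcal/mol too low. With the geometries unchanged, a better level, ωB97M-V/def2-TZVP, gives this step a barrier of 107.5 kcal/mol.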